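`[H]/N=[C:7](\N/[N:3]=[C:5](/C)O)[NH2:9]>>[H]/N=[C:7]1\N[N:3]1[C:5](C)(O)[NH2:9]` The open chain as drawn carries an amidine-type carbon with an imino group, an amino group and a hydrazine nitrogen, whose neighbouring nitrogen is doubly bonded to a carbon bearing methyl and hydroxyl. In the product a three-membered ring of one carbon and two nitrogens stands in its place, and the amino group has changed carbons: C5-N9 forms, C7-N3 forms, C7-N9 breaks.

Bond by bond, the Wiberg order (IAO basis, at B3LYP-D3(BJ)/def2-SVP) at the reactant end of the path, then at the transition state, then at the product end: C5-N9 0.00, 0.83, 1.01; C7-N3 0.01, 0.65, 1.04; C7-N9 1.15, 0.62, 0.01; C5-N3 1.75, 0.99, 0.89. The amino nitrogen is the common end of C5-N9 and C7-N9, and at the transition state C5-N9, which forms, has gone through 83% of its change in bond order, the most among the bonds that form or break, and C7-N9, which breaks, through 46%, the least. Over the bonds that form or break (C5-N9, C7-N3 and C7-N9), and not over those that only change their order, the synchronicity at the transition state comes to 0.85; at 1 all of them would have gone through the same share of their change in bond order. The reacting atoms form a ring of four atoms at the transition state, with the two carbons at opposite corners. The transition state has a single imaginary frequency of 528i cm-1; of the stretching of the three forming and breaking bonds in that mode C7-N9 makes up the largest share, 60%.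

In e, and once more in the order reactant end of the path, transition state, product end, the labelled atoms bear these IAO charges, at B3LYP-D3(BJ)/def2-SVP: C5 0.36, 0.42, 0.43; N3 -0.30, -0.36, -0.23; C7 0.35, 0.38, 0.36; N9 -0.50, -0.34, -0.57. N9 is the nitrogen of the amino group, attached to the amidine carbon on the left of the drawing and to the carbon with methyl and hydroxyl on the right; of the three places it is at the transition state that N9 is most positive: by 0.16 e against the reactant end of the path, by 0.23 e against the product end. Added up over the changing bonds that end at one atom, the Wiberg orders at the reactant end of the path, at the transition state and at the product end come to: N9 (C5-N9 and C7-N9): 1.15, 1.45, 1.02, highest at the transition state. Of every 100 labelled nitrogen and oxygen atoms, in the steps computed for this set as this one was, that have two or more changing bonds and are more positive at the transition state than at either end of the path, the sum of these bonds' orders is highest at the transition state, by 0.10 or more against both ends, in 97, neither highest nor lowest by that much in 2, and lowest in 1; N9 is one of the 97 with the highest sum at the transition state. For the passage of the amino group from C7 to C5 with closure of the diaziridine ring, the calculation gives a 70.6 kcal/mol barrier in electronic energy above the minimum at the reactant end of the path at ωB97M-V/def2-TZVP//B3LYP-D3(BJ)/def2-SVP in the gas phase.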